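`C[Si](C)(C)[C@:5]12[CH:11]=[CH:8][C@H:4]([O:10][C:2]1=O)[CH:9]=[C:7]2Br`

The bonds that have to be broken are C5-C2 and C4-O10 in the reaction as drawn, `C[Si](C)(C)[C@:5]12[CH:11]=[CH:8][C@H:4]([O:10][C:2]1=O)[CH:9]=[C:7]2Br>>C[Si](C)(C)[c:5]1[cH:11][cH:8][cH:4][cH:9][c:7]1Br.O=[C:2]=[O:10]`. As drawn, from left to right, this step is a retro-Diels-Alder loss of carbon dioxide from the bicyclic adduct of a 2-pyrone and an alkyne. Between atoms that are still apart, no bond has to be made. The reactant is a cage with two bridgehead carbons, C5 and C4, joined by three bridges of two atoms each. Two of these bridges are all carbon: C11-C8 and C7-C9, each drawn as a double bond. The third is an ester bridge, made up of the carbonyl carbon C2, attached to C5, and the ring oxygen O10, attached to C4. Any two bridges form a six-membered ring with the bridgeheads, so the cage holds three such rings. C5 bears no hydrogen: its four bonds run to C2, C11, C7 and the silicon of the trimethylsilyl group. C4 bears one hydrogen beside its bonds to O10, C8 and C9. C7 carries the bromine atom, while C8, C9 and C11 each carry one hydrogen. Both bonds that break belong to the ester bridge, one at each bridgehead, so C2 and O10 remain bonded to each other and depart as one fragment with the carbonyl oxygen. O10-C2 rises to a double bond. In the carbon ring, C5-C11, C5-C7, C8-C4 and C4-C9 gain double-bond character, and C11-C8 and C7-C9 lose double-bond character. The new ring is a benzene ring of these six carbons, with the trimethylsilyl group on C5 and the bromine atom on the neighbouring C7; the second product is carbon dioxide, in which C2 bears two oxygen atoms and nothing else. Counted from the reactant at its lowest located minimum; in this class one molecule passes through the saddle point; all at B3LYP-D3(BJ)/def2-SVP, geometries and harmonic frequencies too, as an ideal gas at 298.15 K and 1 atm. From electronic to Gibbs free energy a barrier adds three changes: zero-point energy, thermal enthalpy, and entropy times minus the temperature. A correction of -2.0 kcal/mol leads from 14.1 kcal/mol in electronic energy to 12.1 kcal/mol in free energy. One molecule keeps its translation and nearly all its rotation: the entropy term alone comes to -0.5 kcal/mol. Four in five of 163 counted reactions of the class show a correction from -2.2 kcal/mol to -1.5 kcal/mol, median -1.9 kcal/mol; here it lies inside that range. A margin of 0.4 kcal/mol around the electronic barrier less 1.9 kcal/mol took in at least four in five of these reactions: keep it for a further reaction. Here: 14.1 kcal/mol less 1.9 kcal/mol leaves 12.2 kcal/mol, against 12.1 kcal/mol computed: 0.1 kcal/mol apart, inside the margin.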